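The forecaster saw the drawn structures, the bonds that change, the level and the medium. It saw no number from the calculation, so it had no energy, no length and no bond order to lean on. What lay on the table was this step: `C[Si](C)(C)[N:6]=[N+:7]=[N-:5].C/[CH:8]=[CH:3]\[N+](=O)[O-]>>C[Si](C)(C)[N:6]1[N:7]=[N:5][C@H:3]([N+](=O)[O-])[C@@H:8]1C`.

As drawn, from left to right, this step is a 1,3-dipolar cycloaddition of an azide to an alkene. Partner A is `C[Si](C)(C)[N:6]=[N+:7]=[N-:5]`, which bears N5, N6 and N7, and partner B is `C/[CH:8]=[CH:3]\[N+](=O)[O-]`, which bears C3 and C8. In partner A the three nitrogens form a chain, with N6 bound to silicon, N7 in the middle and N5 at the open end. In partner B the methyl group on C8 and the nitro group on C3 stand cis across the double bond. The new bonds are N6-C8 and N5-C3, and C8-C3 and N6-N7 each drop to a single bond. The product is a five-membered ring.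

The forecaster reasoned that the nitro group and the methyl group would polarize the alkene strongly. It expected the main orbital contact to run from the filled orbital of the azide into the empty orbital of the alkene. It mistakenly took that contact to favour N5 going to C8, though the nucleophilic end of an azide is the substituted nitrogen, here N6. From that premise the forecaster wrongly concluded that the drawn pairing of N5 with C3 would be the mismatched sense. It thought the trimethylsilyl group on N6 and the methyl group on C8 would get in each other's way as that bond forms. N6-C8 should stay long at the transition state, and N5-C3 should be the shorter bond. The forecaster reasoned that the cis alkene and the silyl group would push the barrier up, and that the supposed mismatch would add further cost. It concluded that the transition state would be central, with neither bond far along and the ring already organized.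

Start with the shape of the path. In the calculation, the path runs in one stage. The optimised structure has N6-C8 at 2.01 Å at the transition state. The forecast of 2.45 Å for N6-C8 came out 0.44 Å too long. Turning to the other new bond, the structure shows N5-C3 at 2.15 Å. The forecast of 2.20 Å for N5-C3 came out 0.05 Å too long, which counts as a hit. Side by side, N6-C8 at the transition state, 2.01 Å, is shorter than N5-C3, 2.15 Å. The finished ring has N6-C8 at 1.48 Å at the product end of the path and N5-C3 at 1.46 Å.

How far have the bonds come? Charges are IAO charges and bond orders are Wiberg bond orders in the IAO basis, at B3LYP-D3(BJ)/def2-SVP. The two new bonds show an N6-C8 bond order of 0.43 at the transition state and an N5-C3 bond order of 0.36. The bonds of the old framework stand at an N6-N7 bond order of 1.45, a C8-C3 bond order of 1.41 and an N7-N5 bond order of 2.09. Measured as a journey, N6-C8 has covered 44% of the way to its product bond order, and N5-C3 has covered 35% of the way to its product bond order. The two forming bonds have made 40% of their change in bond order on average, with a synchronicity of 0.88 at the transition state. The blind forecast that the transition state would be central does not hold: the saddle point is early.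

Energies come last. Unless something else is named, an energy here is an electronic energy at ωB97M-V/def2-TZVP on geometries from B3LYP-D3(BJ)/def2-SVP in the gas phase and a barrier is counted from the separated molecules. Over the whole step the calculation gives a -24.0 kcal/mol reaction energy at ωB97M-V/def2-TZVP//B3LYP-D3(BJ)/def2-SVP in the gas phase, in electronic energy, between the separate, relaxed molecules of the two sides. The climb can be split up between the two partners. The electronic distortion energy of partner B at B3LYP-D3(BJ)/def2-SVP in the gas phase, 11.0 kcal/mol, is smaller than that of partner A, 23.9 kcal/mol. The 23.9 kcal/mol of electronic energy to distort partner A, the 11.0 kcal/mol of electronic energy to distort partner B and the electronic interaction energy of -20.3 kcal/mol between them add up to the barrier of 14.6 kcal/mol in electronic energy above the separated molecules at B3LYP-D3(BJ)/def2-SVP in the gas phase. The climb itself then stands at a barrier of 19.9 kcal/mol at ωB97M-V/def2-TZVP//B3LYP-D3(BJ)/def2-SVP in the gas phase, in electronic energy, above the separated molecules. The blind forecast of 24.0 kcal/mol for the barrier in electronic energy above the separated molecules at ωB97M-V/def2-TZVP//B3LYP-D3(BJ)/def2-SVP in the gas phase came out 4.1 kcal/mol too high.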